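Groups on the reacting atoms, as drawn in `CC(=O)[C:3]#[N+:4][O-:5].COC(=O)[C:7]#[C:1]C(F)(F)F>>COC(=O)[c:7]1[c:3](C(C)=O)[n:4][o:5][c:1]1C(F)(F)F`: an acetyl group on C3, an ester group on C7, a trifluoromethyl group on C1. On the left, `CC(=O)[C:3]#[N+:4][O-:5]` is a nitrile oxide. C3 is triple-bonded to N4, N4 carries the formal plus charge, and O5 carries the formal minus charge on its single bond to N4. The carbonyl carbon of the acetyl group is attached directly to C3, so C3 bears no hydrogen.

The other reactant, `COC(=O)[C:7]#[C:1]C(F)(F)F`, is an alkyne with no hydrogen on either end. C7 and C1 are the two carbons of its triple bond. C7 carries the ester group through the ester's carbonyl carbon, and C1 carries the trifluoromethyl group. The chain C3, N4, O5 has two ends, C3 and O5, and the alkyne has two ends, C7 and C1. Two pairings are conceivable from the drawing. The product shows which one this step takes: C3 goes to C7, and O5 goes to C1.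

So C3-C7 and O5-C1 form in this step, and no bond breaks as drawn. The product `COC(=O)[c:7]1[c:3](C(C)=O)[n:4][o:5][c:1]1C(F)(F)F` has a five-membered ring made of C7, C3, N4, O5 and C1. Its acetyl and ester groups stand on neighbouring ring carbons, and its trifluoromethyl group stands on C1, next to O5. C3-N4 and C7-C1 are drawn triple on the left and are ring bonds on the right. The formal charges on N4 and O5 are gone in the drawn product. The acetyl carbonyl, the ester carbonyl with its methoxy group, and the three fluorines are the same on both sides of the arrow.

At the transition state the reacting atoms form a ring of five atoms: C3, N4, O5, C1 and C7. How high is this saddle point?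

Energies are electronic, at B3LYP-D3(BJ)/def2-SVP; the barrier is counted from the complex of the two partners; each number in a solvent rests on single points at the gas-phase geometries and is set against the gas phase; 0.5 kcal/mol or less counts as about the same. For this step the calculation finds a barrier of 14.2 kcal/mol in the gas phase. Acetonitrile lowers the barrier by 1.6 kcal/mol in the conductor-like model and lowers it by 1.6 kcal/mol in SMD. Toluene lowers the barrier by 0.9 kcal/mol in the conductor-like model and lowers it by 0.6 kcal/mol in SMD. Of the two solvents in the conductor-like model, acetonitrile gives the lower barrier, by 0.7 kcal/mol. The charges are IAO charges. The labelled atoms are C3, N4 and O5 of the nitrile oxide and C7 and C1 of the alkyne, and the bonds that change at them are C3-C7 and O5-C1, which form, and C3-N4, N4-O5 and C7-C1. The labelled atoms bear 0.17 e less charge, whatever its sign, at the transition state than at the reactant end of the path. In every 100 steps computed alike whose labelled atoms bear over 0.10 e less charge, signs aside, at the transition state, acetonitrile in the conductor-like model lowers the barrier in 31, raises it in 33 and leaves it about the same in 36: this step belongs to the 31 with the lower barrier; in SMD acetonitrile lowers this step's barrier.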